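Look at the two molecules you have in front of you. One is `[O:8]=[CH2:2]`, a carbonyl carbon C2 that carries only hydrogens and is doubly bonded to O8. The other is `N[CH:9]([NH2:4])[CH3:7]`: its carbon C9 carries the methyl carbon C7 and two amino groups, and one of these nitrogens, N4, bears the hydrogen H4 that takes part. The products are `[OH:8][CH2:2][CH3:7]` and `[H]/[N:4]=[CH:9]\N`.

Which bonds must change? C2-C7 forms and O8-H4 forms. C7-C9 breaks and H4-N4 breaks. In the drawn structures C9-N4 rises to a double bond, and C2-O8 drops to a single bond. The reacting atoms C2, C7, C9, N4, H4 and O8 close a ring of six at the transition state. A methyl group moves from one carbon to another, and a hydrogen moves from nitrogen to oxygen.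

What would you say with only the structures to go on? The forecaster reasoned that a migrating methyl group has no spare lobe with which to bridge two carbons. It therefore expected a costly barrier, above that of a comparable transfer of hydrogen. The forecaster argued that the lone pairs on the two nitrogens push toward C9 and help to expel the methyl group. The heavy-atom event should then fill the ascent. The forecaster thought that the oxygen turns basic only once C2 has the methyl, and that the nitrogen turns acidic only once C9 has given it up. The hydrogen transfer should therefore come behind the carbon-carbon cleavage, and the path would run in two stages over one saddle point. The forecaster inferred that the carbon-carbon bond must be largely broken at the top, so that the saddle point would be late.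

Now walk along the computed path with me. Two conventions come before anything else: unless something else is named, an energy here is an electronic energy at B3LYP-D3(BJ)/def2-SVP in the gas phase, and a barrier is counted from the complex of the two partners, and the bond orders are of Wiberg's kind, in the IAO basis.

Where do the four bonds stand on the way up? Keep your eye on the methyl carbon and its two carbon neighbours: 25% into the stretch of the path in which the bonds change, the electronic energy at B3LYP-D3(BJ)/def2-SVP in the gas phase stands at 50.6 kcal/mol above the complex of the two partners; C2-C7 is 2.46 Å long (bond order 0.15), O8-H4 is 1.86 Å long (0.06), C7-C9 is 2.14 Å long (0.57), H4-N4 is 1.02 Å long (0.85).

Where is the top? In the calculation, the transition state lies at 44% of the stretch of the path in which the bonds change. Concerning its position, the blind forecast that the transition state would be late does not hold: judged by how far the bond changes have come, the transition state is early.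

How high is that top? The path's own summit amounts to a 54.9 kcal/mol barrier in electronic energy above the complex of the two partners at B3LYP-D3(BJ)/def2-SVP in the gas phase. A single-point energy on the same geometries yields a 61.2 kcal/mol barrier in electronic energy above the complex of the two partners at ωB97M-V/def2-TZVP//B3LYP-D3(BJ)/def2-SVP in the gas phase. On the height, the blind forecast of 50.0 kcal/mol for the barrier in electronic energy above the complex of the two partners at B3LYP-D3(BJ)/def2-SVP in the gas phase was 4.9 kcal/mol too low.

Next, turn to the hydrogen between N4 and O8, at a point just beyond the summit: 51% into the stretch of the path in which the bonds change, the electronic energy at B3LYP-D3(BJ)/def2-SVP in the gas phase stands at 54.4 kcal/mol above the complex of the two partners; C2-C7 is 2.23 Å long (bond order 0.45), O8-H4 is 1.69 Å long (0.13), C7-C9 is 2.41 Å long (0.22), H4-N4 is 1.05 Å long (0.76).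

In what sequence do the bonds go? For the breaking carbon-carbon bond, C7-C9 reaches half of its change at 30% of the stretch of the path in which the bonds change. For the nitrogen-hydrogen bond, H4-N4 reaches half of its change at 74% of that stretch. As to the sequence, the blind forecast that C7-C9 would change before H4-N4 along the path holds: along the path C7-C9 changes before H4-N4. And the two bonds to the hydrogen? Here along the path H4-N4 and O8-H4 change together.

What remains is the shape of the whole path. The blind forecast that the path would run in two stages does not hold: the path has a single stage.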